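The ring of reacting atoms at the saddle point of `FC(F)(F)[C:9]#[N+:8][O-:3].FC(F)(F)[C:7]1=[CH:6]CCCC1>>FC(F)(F)[C:9]1=[N:8][O:3][C@:7]2(C(F)(F)F)CCCC[C@H:6]12` has five members: C9, N8, O3, C7 and C6. The step drawn here, read from left to right, is a 1,3-dipolar cycloaddition of a nitrile oxide to an alkene.

In `[O-:3][N+:8]#[C:9]C(F)(F)F`, C9 carries a trifluoromethyl group and is triply bonded to N8, which bears a positive formal charge and is joined to O3, the bearer of the negative one. In `FC(F)(F)[C:7]1=[CH:6]CCCC1`, C7 carries the second trifluoromethyl group and is doubly bonded to C6, which holds a hydrogen; both atoms belong to a six-membered carbon ring. Two bonds form, C9-C6 and O3-C7, and they join the two molecules at both ends. C6-C7 drops to a single bond. C9-N8, triple on the left of the arrow, stands double in `FC(F)(F)[C:9]1=[N:8][O:3][C@:7]2(C(F)(F)F)CCCC[C@H:6]12`. In that product the two rings share C6 and C7.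

What does it cost to reach the saddle point, and what does the whole step give back? How far does each of these numbers differ from one level of theory to another? The saddle point and the minima on both sides were optimised at B3LYP-D3(BJ)/def2-SVP in the gas phase, and every other level named below is a single point on those geometries. In what comes next, the level is B3LYP-D3(BJ)/def2-SVP in the gas phase, the energies are given in electronic energy and a barrier is counted from the separated molecules, unless something else is named.

Start with the climb to the saddle point. The geometry's own level gives a barrier of 7.7 kcal/mol in electronic energy above the separated molecules at B3LYP-D3(BJ)/def2-SVP in the gas phase. Three single points stand beside it. The first of them gives a barrier of 14.5 kcal/mol in electronic energy above the separated molecules at B3LYP/6-31G(d)//B3LYP-D3(BJ)/def2-SVP in the gas phase. The second yields a barrier of 5.9 kcal/mol in electronic energy above the separated molecules at B3LYP-D3(BJ)/6-31G(d)//B3LYP-D3(BJ)/def2-SVP in the gas phase. From the third comes a barrier of 12.2 kcal/mol in electronic energy above the separated molecules at B3LYP-D3(BJ)/def2-TZVP//B3LYP-D3(BJ)/def2-SVP in the gas phase.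

Now the whole step, from the separate molecules to the ring-fused product. Here the geometry's own level yields a reaction energy of -48.3 kcal/mol in electronic energy between the separate, relaxed molecules of the two sides at B3LYP-D3(BJ)/def2-SVP in the gas phase. The first single point supplies a reaction energy of -42.7 kcal/mol in electronic energy between the separate, relaxed molecules of the two sides at B3LYP/6-31G(d)//B3LYP-D3(BJ)/def2-SVP in the gas phase. Next stands a reaction energy of -51.8 kcal/mol in electronic energy between the separate, relaxed molecules of the two sides at B3LYP-D3(BJ)/6-31G(d)//B3LYP-D3(BJ)/def2-SVP in the gas phase. Last stands a reaction energy of -41.5 kcal/mol in electronic energy between the separate, relaxed molecules of the two sides at B3LYP-D3(BJ)/def2-TZVP//B3LYP-D3(BJ)/def2-SVP in the gas phase.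

How far does each single point stand from the geometry's own level at the saddle point? Taking them in the same order, going from B3LYP-D3(BJ)/def2-SVP to B3LYP/6-31G(d)//B3LYP-D3(BJ)/def2-SVP, in electronic energy in the gas phase, raises the barrier, counted from the separated molecules, by 6.8 kcal/mol. For the second single point, going from B3LYP-D3(BJ)/def2-SVP to B3LYP-D3(BJ)/6-31G(d)//B3LYP-D3(BJ)/def2-SVP, in electronic energy in the gas phase, lowers the barrier, counted from the separated molecules, by 1.8 kcal/mol. Finally, going from B3LYP-D3(BJ)/def2-SVP to B3LYP-D3(BJ)/def2-TZVP//B3LYP-D3(BJ)/def2-SVP, in electronic energy in the gas phase, raises the barrier, counted from the separated molecules, by 4.5 kcal/mol. Outside that comparison, ωB97M-V/def2-TZVP, which benchmarks usually find more accurate, gives this step a reaction energy of -54.8 kcal/mol on the same geometries. ωB97M-V/def2-TZVP also gives this step a barrier of 13.2 kcal/mol, though it may overshoot there.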